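Two bonds have to be made in `COC(=O)[N-:9]/[N+:1](C)=[N:8]/C.c1coc([C:2]#[CH:3])n1>>COC(=O)[N:9]1[N:1](C)[N:8](C)[C:2](c2ncco2)=[CH:3]1`: N8-C2 and N9-C3. No bond is broken outright. Two bonds give up order instead: N8-N1 drops to a single bond, and C2-C3 drops to a double bond.

What does each partner bring? `C/[N:8]=[N+:1](\C)[N-:9]C(=O)OC` is an open chain of three nitrogens, N9, N1 and N8. N1 stands in the middle, with a methyl group and a formal positive charge. N9, at one end, bears the formal negative charge and the methyl ester group, joined through its carbonyl carbon. N8, at the other end, bears a methyl group and is double-bonded to N1. `[CH:3]#[C:2]c1ncco1` is a terminal alkyne on a five-membered ring that holds one oxygen and one nitrogen. C2 is the alkyne carbon joined to that ring, at the ring carbon between the oxygen and the nitrogen. C3 is the alkyne carbon that bears the hydrogen.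

Which end meets which? The labels settle it: N8, with its methyl group, joins C2, the carbon that bears the ring. N9, with the ester group, joins C3, the carbon that bears the hydrogen.

What stands at the end of the step? `COC(=O)[N:9]1[CH:3]=[C:2](c2ncco2)[N:8](C)[N:1]1C` holds a new five-membered ring. Its atoms run N9, N1, N8, C2, C3 and back to N9. N1 and N8 each keep their methyl group, N9 keeps the ester group, C2 keeps the ring with oxygen and nitrogen, and C3 keeps its hydrogen. The formal charges on N9 and N1 are gone, and each of the three nitrogens now has three single bonds. The one double bond of the new ring is C2-C3.

How high is the pass between these structures?

No structure was relaxed in a solvent: each number there rests on single points at the gas-phase geometries and is set against the gas phase; energies are electronic, at B3LYP-D3(BJ)/def2-SVP, the barrier counted from the complex of the two partners; 0.5 kcal/mol or less counts as about the same. The calculation finds a barrier of 13.0 kcal/mol in the gas phase for this step. For acetonitrile, the conductor-like model raises the barrier by 1.0 kcal/mol; SMD raises it by 0.1 kcal/mol: the second counts as about the same as in the gas phase. For toluene, the conductor-like model raises the barrier by 0.5 kcal/mol; SMD lowers it by 0.3 kcal/mol: both count as about the same as in the gas phase. Acetonitrile and toluene leave the barrier about where the other does, 0.5 kcal/mol apart, both in the conductor-like model.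

The charges are IAO charges. The labelled atoms are, as drawn, the three nitrogens N9, N1 and N8 of the chain and the two alkyne carbons C2 and C3; at them N8-C2 and N9-C3 form, N8-N1 drops to a single bond and C2-C3 drops to a double bond. Signs aside, the labelled atoms bear 0.21 e less charge at the transition state than at the reactant end of the path. Take 100 steps computed alike whose labelled atoms bear over 0.10 e less charge, signs aside, at the transition state: acetonitrile in the conductor-like model lowers the barrier in 31 of them, leaves it about the same in 35 and raises it in 34; this step is among the 34 with the higher barrier; in SMD acetonitrile leaves this step's barrier about the same.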